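The question: for the step `CO[C:3]([CH2:6][C@@H:4](C(F)(F)F)[CH:7]=[CH2:1])=[CH2:2]>>CO[C:3](=[CH2:6])[CH2:2][CH2:1]/[CH:7]=[CH:4]\C(F)(F)F`, how high is the barrier, how long are the two changing bonds at the transition state, and where does that transition state lie between reactant and product?

The forecaster pictured six reacting atoms in a cyclic array around the breaking bond C4-C6 and the forming bond C1-C2. In the drawing the reacting chain runs C1, C7, C4, C6, C3, C2. C1 and C2 are the terminal carbons of the two double bonds, so the new bond joins those two ends, and C6 is the methylene carbon between C3 and C4. C4 carries the trifluoromethyl group and C3 carries the methoxy group. In the same step C7-C4 and C6-C3 each rise to a double bond, and C1-C7 and C3-C2 each drop to a single bond. The step drawn here, read from left to right, is a Cope rearrangement.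

The forecaster reasoned that a boat arrangement would eclipse the two allyl halves over one another. It reasoned that the central carbons C3 and C7 would repel each other in that arrangement. Both effects were expected to push the barrier up. The forecaster argued that an oxygen lone pair on C3 should stabilise radical character at that carbon and should pull the barrier down. The trifluoromethyl group on C4 was thought to do little for allylic character, and it was expected to add a small cost in the boat. The forecaster concluded that the net barrier would sit somewhat below that of an unsubstituted boat. For the geometry it expected a reasonably synchronous transition state. It guessed a length for each changing bond and expected C1-C2 to be somewhat shorter than C4-C6. It also expected the transition state to lie centrally between reactant and product.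

In the optimised structure the reacting atoms form a ring of six atoms, arranged as a boat. The saddle point has a single imaginary frequency of 477i cm-1. The path runs in one stage.

The forming bond stands at a C1-C2 distance of 2.11 Å at the transition state. The forecast of 1.97 Å for C1-C2 proved 0.14 Å too short, which counts as a hit. The breaking bond shows a C4-C6 distance of 2.19 Å. For this second bond, the forecast of 2.08 Å for C4-C6 proved 0.11 Å too short, which counts as a hit. Side by side, C4-C6 at the transition state, 2.19 Å, is longer than C1-C2, 2.11 Å. The two ends of the path offer a yardstick, with a C4-C6 distance of 1.55 Å at the reactant end of the path and a C1-C2 distance of 1.55 Å at the product end of the path.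

The electronic picture comes next. By bond order is meant the Wiberg bond order in the IAO basis, by charge the IAO charge, at B3LYP-D3(BJ)/def2-SVP. The two bonds that form and break carry a C1-C2 bond order of 0.47 at the transition state and a C4-C6 bond order of 0.40. The incoming double bonds carry a C7-C4 bond order of 1.44 and a C6-C3 bond order of 1.40. The outgoing double bonds carry a C1-C7 bond order of 1.43 and a C3-C2 bond order of 1.37. On C2 the path runs from a charge of -0.40 e on C2 at the reactant end of the path to a charge of -0.31 e on C2 at the transition state. On C6 it runs from a charge of -0.25 e on C6 at the reactant end of the path to a charge of -0.30 e on C6 at the transition state. The motion across the saddle point is shared out too: C1-C2 makes up 53% of the stretching of the two forming and breaking bonds in the imaginary mode, and C4-C6 makes up 47% of the stretching of the two forming and breaking bonds in the imaginary mode. C1-C2 stands at 48% of its change in bond order at the transition state, and C4-C6 stands at 59% of its change in bond order. On average the two forming and breaking bonds stand at 53% of their change in bond order. As for the place of the saddle point on the path, the blind forecast that the transition state would be central holds: the transition state is central.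

The remaining question is the height of the barrier. Unless something else is named, an energy here is an electronic energy at PBE0-D3(BJ)/def2-TZVP on geometries from B3LYP-D3(BJ)/def2-SVP in the gas phase and a barrier is counted from the reactant at its lowest located minimum. The overall step comes with a 2.1 kcal/mol reaction energy in electronic energy between the reactant and the product, each at its lowest located minimum at PBE0-D3(BJ)/def2-TZVP//B3LYP-D3(BJ)/def2-SVP in the gas phase. Continuum surroundings enter the calculation as well: the barrier, counted from the reactant at its lowest located minimum, moves by 0.4 kcal/mol on the way from the gas phase into the SMD (solvation model based on density) continuum model of acetonitrile, at B3LYP-D3(BJ)/def2-SVP, in electronic energy: the two values count as about the same. With the other medium, which is non-polar, the barrier, counted from the reactant at its lowest located minimum, moves by 0.4 kcal/mol on the way from the gas phase into the SMD (solvation model based on density) continuum model of toluene, at B3LYP-D3(BJ)/def2-SVP, in electronic energy: the two values count as about the same. One set of structures, the saddle point and the minima on both sides as optimised at B3LYP-D3(BJ)/def2-SVP, gives a barrier in electronic energy above the reactant at its lowest located minimum in the gas phase of 41.1 kcal/mol at B3LYP-D3(BJ)/def2-SVP, 45.4 kcal/mol at M06-2X/6-311+G(d,p), 46.1 kcal/mol at M06-2X/def2-TZVP, 48.6 kcal/mol at ωB97X-D/def2-SVP and 43.1 kcal/mol at PBE0-D3(BJ)/def2-TZVP. The blind forecast of 35.0 kcal/mol for the barrier in electronic energy above the reactant at its lowest located minimum at PBE0-D3(BJ)/def2-TZVP//B3LYP-D3(BJ)/def2-SVP in the gas phase proved 8.1 kcal/mol too low.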